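The step `[H]/[N:4]=[CH:3]\CN.C[CH:5](C)[CH3:8]>>C[C:5](C)=[CH2:8].NC[CH2:3][NH2:4]` has to make H5-C3 and H8-N4 and break C5-H5 and C8-H8. Sorted by what happens to the bonds, this step stands with steps that start from two molecules, from a public data set, recomputed alike, in which likewise a carbon-hydrogen bond forms, a hydrogen-nitrogen bond forms, two carbon-hydrogen bonds break, a carbon-carbon single bond becomes a double bond and a carbon-nitrogen double bond becomes a single bond. Membership goes by the changing bonds and by which of them share an atom, not by what else the molecules bear; the largest member has 9 non-hydrogen atoms. Notes on the partners. `[H]/[N:4]=[CH:3]\CN` is an imine: C3 carries one hydrogen and an aminomethyl group, N4 carries one hydrogen, and the two are joined by a double bond. `C[CH:5](C)[CH3:8]` is isobutane: C5 is the tertiary carbon, bearing H5 and three methyl groups, and C8 is the carbon of one of those methyls, with H8 among its three hydrogens. H5 goes from C5 over to C3 and H8 from C8 over to N4, so two hydrogens leave adjacent carbons of one molecule for the two ends of the double bond in the other. C3-N4 drops to a single bond, and C5-C8 rises to a double bond. At the saddle point the reacting atoms form a ring of six atoms, running C5, H5, C3, N4, H8, C8 and back to C5. Out come isobutene, `C[C:5](C)=[CH2:8]`, with C8 now a methylene end, and ethylenediamine, `NC[CH2:3][NH2:4]`, where C3 is a methylene holding the former H5 and N4 an amino group holding H8. On geometries from B3LYP-D3(BJ)/def2-SVP throughout: electronic energies in the gas phase, with barriers from the separated molecules. At B3LYP/def2-SVP this step's barrier is 49.0 kcal/mol, at B3LYP-D3(BJ)/def2-SVP 42.6 kcal/mol: a move by -6.4 kcal/mol. In its class, 54 steps computed alike, the same change comes to -5.8 kcal/mol in the median and to between -6.6 kcal/mol and -4.8 kcal/mol in eight of ten: this step lies inside that span. Take the barrier at B3LYP/def2-SVP of a next step computed alike and add the median of its class; the barrier at B3LYP-D3(BJ)/def2-SVP should lie within 1.0 kcal/mol of that: it held in eight of ten or more of these steps. For this step the sum of 49.0 kcal/mol and the median is 43.2 kcal/mol; the barrier at B3LYP-D3(BJ)/def2-SVP is 42.6 kcal/mol, 0.6 kcal/mol away, within the allowance; without the median the distance is 6.4 kcal/mol. This step is itself among the 54 steps counted.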